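In `CO[C:9](=[O:4])[CH-:2][N+:7]#[C:1]C1CCC1>>CO[c:9]1[o:4][c:1](C2CCC2)[n:7][cH:2]1`, the one bond that has to be made is C1-O4, and none has to be broken outright. As drawn, from left to right, this step is a ring closure of a C-acyl nitrile ylide to an oxazole. In the reactant, the five atoms O4, C9, C2, N7 and C1 form an open chain, with O4 at one end and C1 at the other. C1 carries a cyclobutyl group and is joined to N7 by a triple bond. N7 bears a formal positive charge and is bonded to C2, which carries one hydrogen and a formal negative charge. C2 is bonded to C9, the carbonyl carbon of a methyl ester: C9 holds the methoxy group and the doubly bonded O4. The reactant is neutral overall, with its two formal charges on neighbouring atoms. Closing C1-O4 joins the two ends of the chain. C9-O4 drops to a single bond, C2-C9 rises to a double bond, and C1-N7, drawn triple in the reactant, is drawn double in the product. The new ring is a five-membered oxazole free of formal charges, in which O4 links C1, with its cyclobutyl group, to C9, with its methoxy group. The two barriers are taken from the reactant at its lowest located minimum; one level serves throughout, B3LYP-D3(BJ)/def2-SVP, for geometries and harmonic frequencies too; free energies are for an ideal gas at 1 atm, 298.15 K; in this class one molecule passes through the saddle point. Zero-point energy, thermal enthalpy and entropy all change on the way up; the first two changes, and minus the temperature times the third, make the electronic barrier a free energy of activation. This step's barrier is 8.7 kcal/mol in electronic energy and 9.1 kcal/mol in free energy: a correction of +0.4 kcal/mol. +1.2 kcal/mol is the entropy term by itself: translation and nearly all rotation of the single molecule carry through to the saddle point unchanged. The median of the corrections over 54 counted steps of this class is +0.9 kcal/mol; between 0.0 kcal/mol and +1.6 kcal/mol lie four of five; the step told here lies inside that range. Adding 0.9 kcal/mol to the electronic barrier of each of these steps gave the one in free energy to within 0.9 kcal/mol in at least four cases in five: the margin to keep. 8.7 kcal/mol plus 0.9 kcal/mol makes 9.6 kcal/mol; computed: 9.1 kcal/mol; the gap, 0.5 kcal/mol, lies inside the margin.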